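Which bonds have to be made and broken in `FC(F)(F)[C:5]([O:2][C@@H:7](C1CCCC1)[CH:8]=[CH2:6])=[NH:4]>>FC(F)(F)[C:5](=[O:2])[NH:4][CH2:6]/[CH:8]=[CH:7]/C1CCCC1`? N4-C6 forms and O2-C7 breaks. As drawn, from left to right, this step is a [3,3]-sigmatropic rearrangement of an allylic imidate to an amide (the Overman type).

What else do the two structures show? In the reactant, O2 stands between C5 and C7, and N4 carries a hydrogen and a double bond to C5. C5 also bears the trifluoromethyl group, C7 bears a five-membered carbon ring, and C8 links C7 to the terminal C6. Across the step, C5-O2 rises to a double bond and N4-C5 drops to a single bond. C7-C8 rises to a double bond and C8-C6 drops to a single bond. At the saddle point, the reacting atoms form a ring of six atoms, in a chair. That saddle point and the minima on both sides were optimised at B3LYP-D3(BJ)/def2-SVP, and every other level here is a single point on those geometries.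

A barrier is always a barrier at some level. What, then, has to be known? What does the move to M06-2X/6-311+G(d,p) do to the barrier? What does the move to PBE0-D3(BJ)/def2-TZVP do to it? How high does the barrier stand at each level? And what is the reaction energy at each? Unless something else is named, barriers are counted from the reactant at its lowest located minimum and given in electronic energy, in the gas phase, at B3LYP-D3(BJ)/def2-SVP.

Begin with the shifts, one level after the other. In electronic energy in the gas phase, the change from B3LYP-D3(BJ)/def2-SVP to M06-2X/6-311+G(d,p)//B3LYP-D3(BJ)/def2-SVP raises the barrier, counted from the reactant at its lowest located minimum, by 6.5 kcal/mol. Next, in electronic energy in the gas phase, the change from B3LYP-D3(BJ)/def2-SVP to PBE0-D3(BJ)/def2-TZVP//B3LYP-D3(BJ)/def2-SVP raises the barrier, counted from the reactant at its lowest located minimum, by 2.5 kcal/mol.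

How high, then, are the barriers themselves, with the geometry's own level at the head of the list? In the calculation, keeping the structures of the saddle point and of the minima on both sides as B3LYP-D3(BJ)/def2-SVP gave them, the barrier in electronic energy above the reactant at its lowest located minimum in the gas phase is 29.3 kcal/mol at B3LYP-D3(BJ)/def2-SVP, 35.8 kcal/mol at M06-2X/6-311+G(d,p) and 31.8 kcal/mol at PBE0-D3(BJ)/def2-TZVP.

One quantity remains open: the energy between the two ends of the step. The calculation gives a reaction energy of -18.4 kcal/mol between the reactant and the product, each at its lowest located minimum, in electronic energy at B3LYP-D3(BJ)/def2-SVP in the gas phase. Next comes a reaction energy of -15.0 kcal/mol between the reactant and the product, each at its lowest located minimum, in electronic energy at M06-2X/6-311+G(d,p)//B3LYP-D3(BJ)/def2-SVP in the gas phase. The remaining level brings a reaction energy of -18.2 kcal/mol between the reactant and the product, each at its lowest located minimum, in electronic energy at PBE0-D3(BJ)/def2-TZVP//B3LYP-D3(BJ)/def2-SVP in the gas phase.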